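I read the structures before anything else. One reactant is `CN(C)[C:2]#[N:4]`. Its cyano carbon C2 carries a dimethylamino group and is triply bonded to N4. The other reactant is `[CH3:7][N:8](N)[NH2:9]`. Its central nitrogen N8 carries the methyl carbon C7 and two amino groups, and one of these is N9 with H9 on it. The products are `[H]/N=C(\C)N(C)C` and `[H]/N=N/N`.

Now I list what has to change. C7-C2 forms. H9-N4 forms. C7-N8 breaks. N9-H9 breaks. In the drawn product N8-N9 rises to a double bond, and C2-N4 drops to a double bond. The reacting atoms H9, N9, N8, C7, C2 and N4 form a ring of six atoms at the transition state.

What would one guess from the drawings alone? The forecaster reasoned that a methyl group handed over inside such a ring should be hard to move, since C7 would have to bind N8 and C2 from the same side. It thought that the dimethylamino group should make C2 a poorer acceptor. It expected some relief from weak bonds between the nitrogens, from the new double bond and from the new carbon-carbon bond. The forecaster concluded that the barrier should nonetheless be very high. It expected the methyl transfer to define the saddle point, with C7-N8 strongly stretched there. The forecaster reasoned that N4 would become basic only as C7 arrives at C2, so N9-H9 should be only slightly lengthened. It therefore expected C7-N8 to be further along than N9-H9.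

The RGD1 data set gives the saddle point and the energies: electronic energies at B3LYP-D3/TZVP in the gas phase, each side as the set optimised it, each molecule on its own. Ours, on the set's geometries, are the bond orders (Wiberg, IAO basis) and the IAO charges, at B3LYP-D3(BJ)/def2-SVP. The set assigned the saddle point to this reaction with a trained classifier, and it reports no path followed from it at a DFT level.

I take the geometry next. The optimised saddle point has 2.36 Å for C7-C2 and 1.68 Å for H9-N4 and 2.36 Å for C7-N8 and 1.07 Å for N9-H9 at the transition state. For the breaking carbon-nitrogen bond, the forecast of 2.10 Å for C7-N8 came out 0.26 Å too short. The forecast of 1.06 Å for N9-H9 came out 0.01 Å too short, which counts as a hit.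

How far has each bond come? On the two breaking bonds I note that C7-N8 has made 64% of its change in bond order, and N9-H9 has made 19% of its change in bond order. Comparing these two: the blind forecast that C7-N8 would be further along than N9-H9 at the transition state holds: at the transition state, N9-H9 is less advanced than C7-N8. The two forming bonds come next: C7-C2 has made 30% of its change in bond order at the transition state, and H9-N4 has made 17% of its change in bond order. I add the overall figure: on average the four forming and breaking bonds stand at 33% of their change in bond order. I commit: the transition state is early.

How high is the climb? The calculation finds a barrier of 60.9 kcal/mol above the separate reactants. As to that height, the blind forecast of 68.0 kcal/mol for the barrier came out 7.1 kcal/mol too high. The two sides compare with a reaction energy of -12.9 kcal/mol. The way back has a reverse barrier of 73.8 kcal/mol above the separate products. A second calculation, at the more reliable ωB97M-V/def2-TZVP//B3LYP-D3(BJ)/def2-SVP and with each molecule at its lowest located minimum, gives this step a forward barrier of 70.9 kcal/mol and a reaction energy of -20.2 kcal/mol.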